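`C[C@:9](C(F)(F)C(F)(F)F)([CH2:4][CH:3]=[CH2:2])[CH:7]=[CH2:1]>>C/[C:9](C(F)(F)C(F)(F)F)=[CH:7]\[CH2:1][CH2:2][CH:3]=[CH2:4]`

`COC[C@:9](C)([CH2:4][CH:3]=[CH2:2])[CH:7]=[CH2:1]>>COC/[C:9](C)=[CH:7]/[CH2:1][CH2:2][CH:3]=[CH2:4]`

The two reactions drawn here belong to one class: read from left to right, each is a Cope rearrangement.

The single change between the two structures sits on C9: the pentafluoroethyl member carries a pentafluoroethyl group there, and the methoxymethyl member carries a methoxymethyl group in its place. The rest of the carbon skeleton is common to both. Each reactant is an open-chain diene in which C9 is a quaternary carbon, bonded to a methyl group, the varied group, the vinyl unit C7-C1 and the allyl unit C4-C3-C2. In both members, a new single bond C2-C1 forms and C4-C9 breaks in the same step. C2-C3 and C7-C1 each drop to a single bond, while C3-C4 and C9-C7 each rise to a double bond. The reacting atoms C1, C2, C3, C4, C9 and C7 form a ring of six atoms, a chair at the transition state. The varied group lies outside that ring, bonded directly to C9, the atom whose bond to C4 breaks. Each product is again an open-chain diene, with a terminal double bond C3-C4 and an internal double bond C9-C7; in it, C9 bears the methyl group and the varied group, and C1 and C2 form the two-carbon link between the double bonds.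

The energies at both levels rest on the geometries optimised at B3LYP-D3(BJ)/def2-SVP; either member's barrier starts from the reactant at its lowest located minimum; at 1.0 kcal/mol or less a gap counts as too close to call; the kind of energy and the medium stay the same throughout: electronic energy, in the gas phase.

At M06-2X/def2-TZVP, the pentafluoroethyl member has a barrier of 32.5 kcal/mol and the methoxymethyl member one of 36.4 kcal/mol; the gap is 3.9 kcal/mol, and the lower barrier is the pentafluoroethyl member's.

For the pentafluoroethyl member the barrier at ωB97M-V/def2-TZVP is 34.7 kcal/mol, for the methoxymethyl member it is 38.5 kcal/mol; the pentafluoroethyl member's is the lower by 3.8 kcal/mol.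

The barriers move by +2.2 kcal/mol for the pentafluoroethyl member and by +2.1 kcal/mol for the methoxymethyl member between M06-2X/def2-TZVP and ωB97M-V/def2-TZVP; the methoxymethyl member's barrier less the pentafluoroethyl member's makes a gap of +3.9 kcal/mol before the change and of +3.8 kcal/mol after, a move of 0.1 kcal/mol.

Taking the counted pairs of the class together, 249 pairs of 192 reactions, the median size of a barrier's move is 2.4 kcal/mol, that of a gap's move 0.3 kcal/mol; 0.5 kcal/mol or less holds for eight of ten gaps; of the 147 pairs whose gap is called at M06-2X/def2-TZVP, the order is kept at ωB97M-V/def2-TZVP by 133, turned round by none and too close to call for 14; this pair is one of those counted.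

Where a further pair of the class comes in, take the gap at M06-2X/def2-TZVP as the estimate of the gap at ωB97M-V/def2-TZVP, usually to within 0.5 kcal/mol; the barriers themselves move at least twice as far: 2.4 kcal/mol in the median against 0.3 kcal/mol; how true either level is lies outside these numbers.

This pair's own move of the gap, 0.1 kcal/mol, lies within the 0.5 kcal/mol of eight in ten; the pair's order holds: the pentafluoroethyl member has the lower barrier at M06-2X/def2-TZVP and at ωB97M-V/def2-TZVP.

How often such an estimate holds was counted on some computed cases of the class; for further cases it may hold less often.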